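Which bonds have to be made and broken in `COC(=O)[N-:3][N+:9](C)=[CH2:1].CO[C:6](C)=[CH2:7]>>COC(=O)[N:3]1[N:9](C)[CH2:1][CH2:7][C@:6]1(C)OC`? None of the drawn bonds breaks outright: C1-C7 and N3-C6 form, while C1-N9 drops to a single bond and C7-C6 drops to a single bond.

As drawn, from left to right, this step is a 1,3-dipolar cycloaddition of an azomethine imine to an alkene.

What does each molecule bring to the reacting atoms? In the azomethine imine `COC(=O)[N-:3][N+:9](C)=[CH2:1]`, N3 carries the formal negative charge and bears a methoxycarbonyl group. N9, its neighbour, carries the formal positive charge and bears a methyl group, and C1 is the methylene carbon on N9. In the alkene `CO[C:6](C)=[CH2:7]`, C7 is a methylene end, and C6 bears a methyl group and a methoxy group.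

What do these atoms make in the product? In `COC(=O)[N:3]1[N:9](C)[CH2:1][CH2:7][C@:6]1(C)OC`, N3, N9, C1, C7 and C6 stand in a five-membered ring, and neither nitrogen carries a formal charge. C6 is bonded to N3, C7, the methyl carbon and the methoxy oxygen, and it is drawn as a stereocentre.

Each barrier stands above the separated molecules; the structures are the gas-phase ones throughout, and a solvent model is laid on them in single-point calculations; the barriers told here are electronic energies, all at B3LYP-D3(BJ)/def2-SVP. This step has a barrier of 4.0 kcal/mol in a conductor-like polarizable continuum model of acetonitrile and one of 3.5 kcal/mol in the SMD (solvation model based on density) continuum model of acetonitrile, a shift of -0.5 kcal/mol with the change of model. Across the 247 steps counted in this class, the median of the shifts is -0.7 kcal/mol, and -1.2 kcal/mol to -0.4 kcal/mol is the span of eight in ten; this step is one of the counted; it lies within that span. As for a further step of this class, the class's rule gives that step's barrier in the SMD model of acetonitrile as the one in the conductor-like model of acetonitrile less 0.7 kcal/mol; the margin on that is 0.5 kcal/mol, the farthest that the span runs from its median; what the margin covers is the shift's spread among the counted steps, not a model's error; with 0.5 kcal/mol of margin on 0.7 kcal/mol, eight cases of ten share the sign of the shift, while its size runs from -1.2 kcal/mol to -0.4 kcal/mol. This step's barrier by the rule is 4.0 kcal/mol less 0.7 kcal/mol, which is 3.3 kcal/mol, beside 3.5 kcal/mol computed in the SMD model of acetonitrile, and that leaves 0.2 kcal/mol, inside the margin; the barrier in the conductor-like model of acetonitrile, left as it is, lies 0.5 kcal/mol from the value computed in the SMD model of acetonitrile.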